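Start from the bonds to be made and broken in `N#CC[N:6]=[N+:4]=[N-:5].c1coc(C[C:2]#[CH:3])n1>>N#CC[n:6]1[n:4][n:5][cH:3][c:2]1Cc1ncco1`: N6-C2 and N5-C3 have to be made, and none has to be broken outright. The step drawn here, read from left to right, is a 1,3-dipolar cycloaddition of an azide to an alkyne. The azide is a chain of three nitrogens, N6, N4 and N5, with the formal plus charge on N4 and the formal minus charge on N5. N6 carries a methylene group, and that methylene carries the cyano group. The alkyne has one hydrogen on C3, while C2 carries a methylene group leading to an oxazole ring, attached at the ring carbon between its oxygen and its nitrogen. N6-C2 forms at the carbon bearing that methylene, and N5-C3 forms at the carbon bearing the hydrogen. C2-C3, the triple bond of the alkyne, ends up as a bond of the new ring. That ring is a five-membered triazole made of N6, N4, N5, C3 and C2, with N4-N5 as one of its bonds. Its two carbon-bound and nitrogen-bound methylene groups stand on the neighbouring atoms N6 and C2. No structure was relaxed in a solvent model: each such model acts on the gas-phase geometries as they are; the level is B3LYP-D3(BJ)/def2-SVP throughout, and the kind of energy is electronic; each barrier stands above the separated molecules. For this step the calculation gives a barrier of 8.1 kcal/mol in the gas phase and of 12.1 kcal/mol in a conductor-like polarizable continuum model of acetonitrile; the shift with the change of medium is +4.0 kcal/mol. Across the 486 steps counted in this class, the same change of medium shifts the barrier by +2.0 kcal/mol in the median, and by +1.0 kcal/mol to +3.1 kcal/mol in eight of ten; this step belongs to those counted and lies above that span. Should a further step of the class come up, add 2.0 kcal/mol to its barrier in the gas phase to estimate the one in the conductor-like model of acetonitrile; that estimate has a margin of 1.1 kcal/mol, the span's greatest distance from the median; the margin tells how well the one medium's barrier can stand in for the other's, nothing on the continuum model's accuracy; more than half of the median shift is margin here (1.1 kcal/mol of 2.0 kcal/mol): the direction carries to a further step, the size much less so. On the present step 8.1 kcal/mol plus 2.0 kcal/mol comes out at 10.1 kcal/mol, beside 12.1 kcal/mol computed in the conductor-like model of acetonitrile; the gap, 2.0 kcal/mol, lies outside the margin; without the 2.0 kcal/mol of the rule the gap is 4.0 kcal/mol. This step's gas-phase barrier is better taken from ωB97M-V/def2-TZVP, which on the same geometries gives 15.4 kcal/mol.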